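`OC1CN([CH:11]=[O:10])[CH2:5]1>>O[C@H]1C[N+](=[CH:11][OH:10])[CH-:5]1` is the first reaction and `C/[C:8](O)=[C:6](\N)[CH:3]=[O:2]>>C[C:8]1(O)[O:2][CH:3]=[C:6]1N` is the second. Before any energy is asked for, a sceptic wants to know what each drawing says, atom by atom.

Take the first reaction. What goes in? One molecule, `OC1CN([CH:11]=[O:10])[CH2:5]1`. Its ring has four atoms, three carbons and a nitrogen, and the one ring carbon that has no bond to the nitrogen carries a hydroxyl group. The nitrogen carries a formyl group, whose carbon is C11 and whose oxygen is O10. C5 is a ring carbon next to the nitrogen, and H5 is one of its two hydrogens. Which bonds have to change? C5-H5 breaks and O10-H5 forms, which puts the hydrogen on the formyl oxygen. C11-O10 drops to a single bond. What is there at the end that was absent at the start? The product `O[C@H]1C[N+](=[CH:11][OH:10])[CH-:5]1` has a hydroxyl group on C11, a double bond drawn from C11 to the nitrogen, a positive formal charge on that nitrogen and a negative one on C5. The four-membered ring and the hydroxyl group on it pass through with their bonds untouched. One molecule went in and one comes out, with the same atoms and with two formal charges that the starting drawing did not have.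

How high is the barrier, and by what convention is it counted? All barriers here stand at ωB97M-V/def2-TZVP on geometries from B3LYP-D3(BJ)/def2-SVP in the gas phase; each barrier is counted from the minimum at the reactant end of the path. And the terms that lead on from the electronic energy? Zero-point and thermal terms come from the frequencies at B3LYP-D3(BJ)/def2-SVP, at 298.15 K. The first reaction's barrier in kcal/mol: electronic energy 54.0; with zero-point energy 52.0; enthalpy 51.4; free energy (harmonic, 1 atm) 53.2; free energy (low modes after Grimme, 1 M) 52.8.

Now the second reaction. Again one molecule goes in, `C/[C:8](O)=[C:6](\N)[CH:3]=[O:2]`, and this one is an open chain. C8 carries a methyl group and a hydroxyl group and is double-bonded to C6. C6 carries an amino group and a formyl group, whose carbon is C3 and whose oxygen is O2. Which bonds change here? C8-O2 forms, and it is the one new bond of this reaction. C8-C6 drops to a single bond, C6-C3 rises to a double bond, and C3-O2 drops to a single bond. Nothing is cut outright: the three remaining changes are changes of bond order along the chain. The product is `C[C:8]1(O)[O:2][CH:3]=[C:6]1N`. It holds a ring of four atoms, one oxygen and three carbons, where the starting molecule had no ring at all. At the saddle point the reacting atoms form a ring of four atoms too. C8 ends with four single bonds, to the methyl group, to the hydroxyl group, to O2 and to C6. The amino group stays on C6, and no formal charge is drawn on either side of the arrow. How high is this barrier in the same five kinds of energy? The second reaction's barrier in kcal/mol: electronic energy 52.3; with zero-point energy 51.1; enthalpy 51.0; free energy (harmonic, 1 atm) 51.4; free energy (low modes after Grimme, 1 M) 51.3.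

Set the two drawings side by side. In each, the oxygen of a formyl group takes on a new bond, and the carbonyl double bond is drawn single at the end. In the first reaction the new partner of that oxygen is a hydrogen taken from a ring carbon; in the second reaction it is a carbon at the other end of a chain of alternating double and single bonds. The first reaction keeps a ring it already had and ends with two formal charges; the second reaction makes a ring and ends with none. The nitrogen is a ring member with a formyl group in one molecule and a free amino group in the other. The two differ in many ways, then. On which count can they be sorted, and in what are they alike? One or more of the bonds that form or break in the first reaction end at a hydrogen atom, in the second reaction none does; both start from one molecule and end as one. What does zero-point energy do to each barrier? In the computed frequencies, zero-point energy shifts the first reaction's barrier by -2.0 kcal/mol and the second reaction's by -1.2 kcal/mol; 0.8 kcal/mol lies between the two steps, and the lower one is the first reaction's. What comes next, on the way from enthalpy to free energy? Going from enthalpy to free energy (harmonic, 1 atm) moves the first reaction's barrier by +1.8 kcal/mol and the second reaction's by +0.4 kcal/mol: the first reaction's step is the higher by 1.4 kcal/mol. Where does each zero-point step stand among other computed reactions of its own kind? The first reaction's zero-point step, -2.0 kcal/mol, lies above the last tenth of the 2,900 computed reactions from one molecule with a hydrogen among the atoms whose bonds form or break: median -3.7 kcal/mol, first and last tenth -5.5 kcal/mol and -2.6 kcal/mol. -1.2 kcal/mol is the second reaction's zero-point step; the 4,051 computed reactions from one molecule with no hydrogen among the atoms whose bonds form or break have a median of -1.8 kcal/mol, with the first tenth at -3.3 kcal/mol and the last at -0.8 kcal/mol: it lies between the two tenths. Does the change of standard state touch either number? A move of the standard state from 1 atm to 1 M changes neither free-energy barrier: one species goes in and one saddle point comes out in each reaction. What is the gap between the two barriers at either end of the five kinds of energy? The first reaction's barrier less the second's is +1.7 kcal/mol in electronic energy and +1.5 kcal/mol in free energy (low modes after Grimme, 1 M): the gap moves by less than 1.0 kcal/mol. And how often do pairs of this kind show the same order of zero-point steps? As in 81 of 100 pairs of this kind, the reaction with a hydrogen among the atoms whose bonds form or break has the lower zero-point step.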